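`CC(C)(C)O/[CH:5]=[CH:7]\[O:3][CH2:1][CH:6]=[CH2:4]`

Notes to self on the allyl vinyl ether rearrangement. Bond bookkeeping: C5-C4 forms and O3-C1 breaks. Around them the drawn double bonds move over. C7-O3 rises to a double bond and C1-C6 rises to a double bond, while C5-C7 drops to a single bond and C6-C4 drops to a single bond. The whole thing written out is `CC(C)(C)O/[CH:5]=[CH:7]\[O:3][CH2:1][CH:6]=[CH2:4]>>CC(C)(C)O[C@@H:5]([CH2:4][CH:6]=[CH2:1])[CH:7]=[O:3]`.

Reading the reactant `CC(C)(C)O/[CH:5]=[CH:7]\[O:3][CH2:1][CH:6]=[CH2:4]`: O3 is the ether oxygen that links the allyl part (C1, C6, C4) to the vinyl part (C7, C5). C5 carries the tert-butoxy group, and that group stays on C5 throughout. In the product `CC(C)(C)O[C@@H:5]([CH2:4][CH:6]=[CH2:1])[CH:7]=[O:3]` C5 is a stereocentre with four different neighbours: the tert-butoxy oxygen, the allyl methylene C4, the aldehyde carbon C7 and a hydrogen. C1, which held the oxygen, ends as the terminal methylene of the new allyl chain.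

At the saddle point the reacting atoms O3, C1, C6, C4, C5 and C7 form a ring of six atoms, and its shape is a chair. Saddle point and minima on both sides were optimised at B3LYP-D3(BJ)/def2-SVP; every other level here is a single point on those structures.

Convention for what comes next: energies are given in electronic energy at B3LYP-D3(BJ)/def2-SVP in the gas phase, unless something else is named, and a barrier is counted from the reactant at its lowest located minimum.

How high is the climb from the reactant to this chair? At the geometry's own level the answer is a barrier of 24.5 kcal/mol in electronic energy above the reactant at its lowest located minimum at B3LYP-D3(BJ)/def2-SVP in the gas phase. Where does the aldehyde sit against the ether? The same calculation has a -18.3 kcal/mol reaction energy in electronic energy between the separate, relaxed molecules of the two sides at B3LYP-D3(BJ)/def2-SVP in the gas phase.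

Open questions for the other levels: what does each one make of this barrier, and by how much does it differ from the geometry's own level?

Same functional name, other basis set. This single point yields a barrier of 22.5 kcal/mol in electronic energy above the reactant at its lowest located minimum at B3LYP-D3(BJ)/def2-TZVP//B3LYP-D3(BJ)/def2-SVP in the gas phase. As for the shift, set against B3LYP-D3(BJ)/def2-SVP, B3LYP-D3(BJ)/def2-TZVP//B3LYP-D3(BJ)/def2-SVP lowers the barrier, counted from the reactant at its lowest located minimum, by 2.1 kcal/mol, both in electronic energy in the gas phase. For the two sides I note a -18.6 kcal/mol reaction energy in electronic energy between the separate, relaxed molecules of the two sides at B3LYP-D3(BJ)/def2-TZVP//B3LYP-D3(BJ)/def2-SVP in the gas phase.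

Next level. Here the computed result is a barrier of 31.2 kcal/mol in electronic energy above the reactant at its lowest located minimum at M06-2X/def2-TZVP//B3LYP-D3(BJ)/def2-SVP in the gas phase. Against the starting point, set against B3LYP-D3(BJ)/def2-SVP, M06-2X/def2-TZVP//B3LYP-D3(BJ)/def2-SVP raises the barrier, counted from the reactant at its lowest located minimum, by 6.6 kcal/mol, both in electronic energy in the gas phase. Alongside it stands a -17.9 kcal/mol reaction energy in electronic energy between the separate, relaxed molecules of the two sides at M06-2X/def2-TZVP//B3LYP-D3(BJ)/def2-SVP in the gas phase.

Final level of the set. It comes with a -21.7 kcal/mol reaction energy in electronic energy between the separate, relaxed molecules of the two sides at ωB97X-D/6-311+G(d,p)//B3LYP-D3(BJ)/def2-SVP in the gas phase. The saddle point gets a barrier of 29.7 kcal/mol in electronic energy above the reactant at its lowest located minimum at ωB97X-D/6-311+G(d,p)//B3LYP-D3(BJ)/def2-SVP in the gas phase. For the comparison with the geometry's own level, set against B3LYP-D3(BJ)/def2-SVP, ωB97X-D/6-311+G(d,p)//B3LYP-D3(BJ)/def2-SVP raises the barrier, counted from the reactant at its lowest located minimum, by 5.2 kcal/mol, both in electronic energy in the gas phase.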